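`o1c2c(cccc2)c(=O)[c:7](c1C(C)(C)C)[O-:2].[CH2:5](c1ccc(F)cc1)[Br:3]`

The bonds at stake are O2-C5 and C5-Br3, in this reaction: `o1c2c(cccc2)c(=O)[c:7](c1C(C)(C)C)[O-:2].[CH2:5](c1ccc(F)cc1)[Br:3]>>Fc1ccc([CH2:5][O:2][c:7]2c(C(C)(C)C)oc3ccccc3c2=O)cc1.[Br-:3]`. O2-C5 forms and C5-Br3 breaks. The change drawn is a halide displacement at carbon by an aryloxide.

Both changes meet at one carbon, C5. In the fluorobenzyl bromide, C5 is a methylene carbon bonded to Br3 and to a benzene ring that carries fluorine. The substrate holds a six-membered ring with one ring oxygen, fused to a benzene ring. C7 is a member of that oxygen-containing ring, and its two ring neighbours are the carbonyl carbon and the carbon with the tert-butyl group. O2 is bonded to C7 and bears the formal negative charge. In the product, O2 is bonded to both C7 and C5, and bromide stands alone as an anion.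

None of this tells us what has to be known next. How far apart are O2 and C5 at the saddle point, and how far has C5-Br3 stretched there? What angle do the three atoms make? Distances need yardsticks, and the calculation supplies a C5-Br3 distance of 1.99 Å at the path's reactant end and an O2-C5 distance of 1.45 Å at the path's end. Between those two pictures it places O2-C5 at 2.09 Å and C5-Br3 at 2.45 Å in the transition structure, with O2-C5-Br3 at 165° in the transition state.

How much bonding do those two contacts carry? Here bond orders (Wiberg) and charges were taken from GFN2-xTB. The two reacting bonds show a bond order of 0.28 for O2-C5 in the transition state and a bond order of 0.49 for C5-Br3. And what of the bond that ties O2 to the ring? For C7-O2 the same structure gives a bond order of 1.30 for C7-O2.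

Which partner supplies the electrons? The substrate has given up charge at the saddle point, and the fluorobenzyl bromide has taken up charge at the saddle point.

One question remains open: how high is the climb? The energies and structures were computed with the neural network potential OrbMol v2. One convention applies to what comes next: gas-phase electronic energy is meant, counted from the partners' complex, if nothing else is said. On that footing, the step has a barrier of 10.8 kcal/mol. The path was traced from one starting conformer. The potential approximates ωB97M-V in def2-TZVPD.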